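Take the reaction as drawn, `C=[C:4](C)[C:1](C)=O.N[CH:2]=[O:8]>>C=[C:4](C)[C@H:2](N)[O:8][C:1](C)=O`, and read off the groups at its reacting atoms: a methyl group on C1, another methyl group on C4, an amino group and a hydrogen on C2. The bonds that change in this step: a carbon-carbon bond forms, a carbon-oxygen bond forms, a carbon-carbon bond breaks and a carbon-oxygen double bond becomes a single bond; the members of its class, steps that start from two molecules, drawn from a public data set and recomputed here, share this pattern. The sorting looks at the changing bonds and at which of them share an atom, at nothing beyond in the molecules; the members hold up to 10 non-hydrogen atoms.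

What are the two molecules? One is a ketone: C1 is its carbonyl carbon, and C4, bonded directly to C1, is an alkene carbon whose double bond runs to a methylene end. The other is formamide, with C2 as its carbonyl carbon and O8 as its carbonyl oxygen. Which bonds change, and between which atoms? The alkene carbon C4 takes up the formamide carbon: C4-C2 forms. The formamide oxygen attaches to the ketone carbon: C1-O8 forms. The old link inside the ketone goes: C1-C4 breaks. The carbonyl group of formamide gives up its double bond: C2-O8 drops to a single bond. At the saddle point C1, C4, C2 and O8 make up a ring of four atoms. And what is new in the product? C2 is now a stereocentre bearing the amino group, the hydrogen, O8 and C4, while O8 bridges C2 and C1, and C1 is the acyl carbon of an ester.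

The geometries come from B3LYP-D3(BJ)/def2-SVP; the barriers, electronic energies in the gas phase, count from the separated molecules. +1.0 kcal/mol: by so much this step's barrier moves from M06-2X/def2-TZVP, 61.9 kcal/mol, to ωB97M-V/def2-TZVP, 62.9 kcal/mol. Over 73 steps of the class, computed alike, that change has a median of +0.9 kcal/mol; its middle eight tenths run from -0.5 kcal/mol to +1.5 kcal/mol: this step lies inside that span. The allowance, 1.4 kcal/mol, is larger than the class's median move, +0.9 kcal/mol: on a next step of this class computed alike expect the barrier at ωB97M-V/def2-TZVP within 1.4 kcal/mol of the barrier at M06-2X/def2-TZVP with the median added, as in eight of ten or more of these steps; on a single step the median may bring the sum nearer or take it further off. This step itself: 61.9 kcal/mol at M06-2X/def2-TZVP against 62.9 kcal/mol at ωB97M-V/def2-TZVP, 1.0 kcal/mol apart; with the median added 62.8 kcal/mol, 0.1 kcal/mol apart: within the allowance. The 73 steps counted include this step.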